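Start from the drawing. The alcohol `[OH:3][CH2:7]C(F)F` has its hydroxyl oxygen O3 on C7, and C7 also carries a difluoromethyl group and two hydrogens, one of them H7. O3 carries H3. The partner `C/[CH:5]=[N:2]/c1ccc(F)cc1` has a carbon-nitrogen double bond: C5 carries a methyl group and N2 carries a para-fluorophenyl ring.

The whole step as drawn is `FC(F)[CH2:7][OH:3].C/[CH:5]=[N:2]/c1ccc(F)cc1>>FC(F)[CH:7]=[O:3].C[CH2:5][NH:2]c1ccc(F)cc1`. Across the arrow, H7-C5 forms and H3-N2 forms, while H7-C7 breaks and O3-H3 breaks. C7-O3 rises to a double bond, and C5-N2 drops to a single bond. As drawn, from left to right, this step is an uncatalysed transfer of two hydrogens from an alcohol to an imine.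

The saddle point and the minima on both sides were optimised at B3LYP-D3(BJ)/def2-SVP in gas phase, and every other level below is a single point on those geometries. Questions to keep in view: How high does this saddle point stand above the two separated molecules at the level of the optimisation? What do the single-point levels give for it? What reaction energy goes with each level? How large is each shift, and in which direction?

Convention for these notes: energies are given in electronic energy at B3LYP-D3(BJ)/def2-SVP in the gas phase and a barrier is counted from the separated molecules, unless something else is named. The starting number for this saddle point is a barrier that comes to 18.9 kcal/mol above the separated molecules, in electronic energy at B3LYP-D3(BJ)/def2-SVP in the gas phase.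

Now the single points, in an order that runs through the basis sets and then the functionals. One of them gives a barrier that comes to 27.8 kcal/mol above the separated molecules, in electronic energy at B3LYP/6-31G(d)//B3LYP-D3(BJ)/def2-SVP in the gas phase. On the same geometries, the next gives a barrier that comes to 26.0 kcal/mol above the separated molecules, in electronic energy at B3LYP/def2-SVP//B3LYP-D3(BJ)/def2-SVP in the gas phase. The last single point gives a barrier that comes to 23.1 kcal/mol above the separated molecules, in electronic energy at PBE0-D3(BJ)/def2-TZVP//B3LYP-D3(BJ)/def2-SVP in the gas phase.

Now the other end of the path, with `O=CC(F)F` and `CCNc1ccc(F)cc1` set against the two reactants. The starting number here is a 0.8 kcal/mol reaction energy between the separate, relaxed molecules of the two sides, in electronic energy at B3LYP-D3(BJ)/def2-SVP in the gas phase. The single points come in the same order, opening with a 1.9 kcal/mol reaction energy between the separate, relaxed molecules of the two sides, in electronic energy at B3LYP/6-31G(d)//B3LYP-D3(BJ)/def2-SVP in the gas phase. Next comes a 1.2 kcal/mol reaction energy between the separate, relaxed molecules of the two sides, in electronic energy at B3LYP/def2-SVP//B3LYP-D3(BJ)/def2-SVP in the gas phase. Last comes a 2.5 kcal/mol reaction energy between the separate, relaxed molecules of the two sides, in electronic energy at PBE0-D3(BJ)/def2-TZVP//B3LYP-D3(BJ)/def2-SVP in the gas phase.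

With the barriers written down, the shifts against the level of the optimisation are next, in the same order. For the smaller basis set of the list's opening single point, set against B3LYP-D3(BJ)/def2-SVP, B3LYP/6-31G(d)//B3LYP-D3(BJ)/def2-SVP raises the barrier, counted from the separated molecules, by 8.9 kcal/mol (this shift includes the effect of dropping the dispersion correction); both barriers are in electronic energy in the gas phase. For the last single point, set against B3LYP-D3(BJ)/def2-SVP, PBE0-D3(BJ)/def2-TZVP//B3LYP-D3(BJ)/def2-SVP raises the barrier, counted from the separated molecules, by 4.2 kcal/mol; both barriers are in electronic energy in the gas phase. One term still has to be named on its own: at B3LYP-D3(BJ)/def2-SVP, in electronic energy, the D3(BJ) dispersion term lowers the barrier, counted from the separated molecules, by 7.1 kcal/mol. Outside that comparison, ωB97M-V/def2-TZVP, which benchmarks usually find more accurate, gives this step a barrier of 30.2 kcal/mol on the same geometries.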